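`C/[N+:7]([CH2-:6])=[CH:4]\[C:2](C)=O.FC(F)C[C:3]#[CH:1]`

Let us begin with what sits on the reacting atoms. C4 carries the acetyl group and one hydrogen, and it is drawn double-bonded to N7. N7 bears a methyl group and the methylene end C6, with a positive charge drawn on N7 and a negative charge drawn on C6. On the other molecule, C1 is the terminal alkyne carbon with its hydrogen, and C3 carries the difluoroethyl group. We write the step as `C/[N+:7]([CH2-:6])=[CH:4]\[C:2](C)=O.FC(F)C[C:3]#[CH:1]>>C[N:7]1[CH2:6][CH:1]=[C:3](CC(F)F)[C@@H:4]1[C:2](C)=O`.

The step drawn here, read from left to right, is a 1,3-dipolar cycloaddition of an azomethine ylide to an alkyne.

Two bonds form, C4-C3 and C6-C1. The product carries a five-membered ring that holds the nitrogen. C3 and C1 stay joined by a double bond in that ring, and C4-N7 drops from a double to a single bond.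

What should we look for from these structures alone? The forecaster judged the difluoroethyl group to be one carbon removed and only modestly withdrawing. It concluded that the alkyne would be essentially unactivated. It reasoned that this would raise the barrier. It thought the acetyl stabilization of the dipole would raise it further. The forecaster reasoned that azomethine ylides would react readily all the same. The forecaster argued that the reaction energy should be negative, since two pi bonds would be traded for two strong carbon-carbon sigma bonds. It reasoned that the charge separation of the ylide would be annihilated as well.

Before we write any number on the board, energies are given in electronic energy at ωB97M-V/def2-TZVP//B3LYP-D3(BJ)/def2-SVP in the gas phase and a barrier is counted from the separated molecules, unless something else is named. For the climb to the saddle point, the calculation gives a barrier of 4.1 kcal/mol above the separated molecules, in electronic energy at ωB97M-V/def2-TZVP//B3LYP-D3(BJ)/def2-SVP in the gas phase. The blind forecast of 12.0 kcal/mol for the barrier in electronic energy above the separated molecules at ωB97M-V/def2-TZVP//B3LYP-D3(BJ)/def2-SVP in the gas phase lies 7.9 kcal/mol over the calculated value.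

Now we walk through the kinds of energy for that same saddle point. With zero-point energy included, the step shows a barrier of 5.1 kcal/mol above the separated molecules, in electronic energy with zero-point energy at ωB97M-V/def2-TZVP//B3LYP-D3(BJ)/def2-SVP in the gas phase. Enthalpy comes next, with a barrier of 4.8 kcal/mol above the separated molecules, in enthalpy at ωB97M-V/def2-TZVP//B3LYP-D3(BJ)/def2-SVP in the gas phase.

The free energy of activation is the free energy of the saddle point minus that of the starting molecules, and it is the quantity that enters a rate. Here we arrive at a barrier of 17.4 kcal/mol above the separated molecules, in free energy (harmonic, 1 atm) at ωB97M-V/def2-TZVP//B3LYP-D3(BJ)/def2-SVP in the gas phase. Grimme's treatment of the low modes brings us to a barrier of 18.4 kcal/mol above the separated molecules, in free energy (low modes after Grimme, 1 atm) at ωB97M-V/def2-TZVP//B3LYP-D3(BJ)/def2-SVP in the gas phase.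

The standard state is the remaining thing to change. The harmonic treatment then stands at a barrier of 15.5 kcal/mol above the separated molecules, in free energy (harmonic, 1 M) at ωB97M-V/def2-TZVP//B3LYP-D3(BJ)/def2-SVP in the gas phase. The treatment of the low modes after Grimme stands at a barrier of 16.5 kcal/mol above the separated molecules, in free energy (low modes after Grimme, 1 M) at ωB97M-V/def2-TZVP//B3LYP-D3(BJ)/def2-SVP in the gas phase.

Now to where the step leads. The path ends with a -66.3 kcal/mol reaction energy between the minima at the two ends of the path, in electronic energy at ωB97M-V/def2-TZVP//B3LYP-D3(BJ)/def2-SVP in the gas phase. The geometry method gives a -61.0 kcal/mol reaction energy between the minima at the two ends of the path, in electronic energy at B3LYP-D3(BJ)/def2-SVP in the gas phase. The separated species show a -76.4 kcal/mol reaction energy between the separate, relaxed molecules of the two sides, in electronic energy at ωB97M-V/def2-TZVP//B3LYP-D3(BJ)/def2-SVP in the gas phase. The blind forecast of -55.0 kcal/mol for the reaction energy in electronic energy between the separate, relaxed molecules of the two sides at ωB97M-V/def2-TZVP//B3LYP-D3(BJ)/def2-SVP in the gas phase lies 21.4 kcal/mol over the calculated value.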